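The ring in which the bonds change has six atoms, and the drawing names them: `CS/[CH:7]=[CH:8]/[CH:6]=[CH2:5].COCC[CH:1]=[O:3]>>COCC[C@@H:1]1[CH2:5][CH:6]=[CH:8][C@H:7](SC)[O:3]1`. On the left, C7, C8, C6 and C5 make up a four-carbon chain with a methylthio group on C7. Beside it stands an aldehyde, with C1 and O3 as its carbonyl and a methoxyethyl chain on C1. As drawn, from left to right, this step is a hetero-Diels-Alder reaction of a diene with a heterodienophile. C5-C1 forms and C7-O3 forms. C6-C8 gains double-bond character, while C5-C6 and C8-C7 each drop to a single bond. C1-O3 drops to a single bond as well. The transition state on this path is endo.

As a synthetic chemist, I want one thing from this saddle point: how high is it? But which number deserves the name "barrier"? What kind of energy does it use, and where does the count start?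

Here the level is ωB97M-V/def2-TZVP//B3LYP-D3(BJ)/def2-SVP in the gas phase, energies are told in electronic energy and a barrier is measured from the separated molecules, save where something else is named. On that footing, the calculation places the saddle point at a 22.4 kcal/mol barrier at ωB97M-V/def2-TZVP//B3LYP-D3(BJ)/def2-SVP in the gas phase, in electronic energy, above the separated molecules. Take zero-point energy next, and the figure becomes a 24.9 kcal/mol barrier at ωB97M-V/def2-TZVP//B3LYP-D3(BJ)/def2-SVP in the gas phase, in electronic energy with zero-point energy, above the separated molecules. Enthalpy brings a 23.9 kcal/mol barrier at ωB97M-V/def2-TZVP//B3LYP-D3(BJ)/def2-SVP in the gas phase, in enthalpy, above the separated molecules. Free energy is the figure many of us reach for, and here it comes to a 38.7 kcal/mol barrier at ωB97M-V/def2-TZVP//B3LYP-D3(BJ)/def2-SVP in the gas phase, in free energy (harmonic, 1 atm), above the separated molecules. With the other standard state, the count reads a 36.8 kcal/mol barrier at ωB97M-V/def2-TZVP//B3LYP-D3(BJ)/def2-SVP in the gas phase, in free energy (harmonic, 1 M), above the separated molecules.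

The treatment of low modes after Grimme gives each vibration an entropy between that of a harmonic oscillator and that of a free rotor, closer to the rotor the softer the vibration, while zero-point energy and enthalpy stay harmonic. Treated this way, the saddle point stands at a 39.3 kcal/mol barrier at ωB97M-V/def2-TZVP//B3LYP-D3(BJ)/def2-SVP in the gas phase, in free energy (low modes after Grimme, 1 atm), above the separated molecules. The same treatment at the other standard state yields a 37.4 kcal/mol barrier at ωB97M-V/def2-TZVP//B3LYP-D3(BJ)/def2-SVP in the gas phase, in free energy (low modes after Grimme, 1 M), above the separated molecules.

Now the starting point. Up to here, every count began with the two molecules apart. They can also meet in a complex, and the count from there gives a 25.8 kcal/mol barrier at ωB97M-V/def2-TZVP//B3LYP-D3(BJ)/def2-SVP in the gas phase, in electronic energy, above the complex of the two partners. In free energy, with the Grimme treatment, that same start gives a 28.8 kcal/mol barrier at ωB97M-V/def2-TZVP//B3LYP-D3(BJ)/def2-SVP in the gas phase, in free energy (low modes after Grimme, 1 M), above the complex of the two partners.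

Where does the step lead? The path ends with a -19.5 kcal/mol reaction energy at B3LYP-D3(BJ)/def2-SVP in the gas phase, in electronic energy, between the minima at the two ends of the path. It also carries a -22.5 kcal/mol reaction energy at ωB97M-V/def2-TZVP//B3LYP-D3(BJ)/def2-SVP in the gas phase, in electronic energy, between the minima at the two ends of the path.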